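The indole, the tetrazole ring, the ethyl ester arm and the methyl ester stay the same on both sides of this step, and that leaves your one-line question: what does it cost to move one hydrogen onto palladium?

`[Pd:6]([C@H:3](C(OC)=O)[CH2:5]c1c2c([C@@H](c3[nH]nnn3)CC(OCC)=O)c[nH]c2ccc1)([Cl:1])<-[P:4](C(C)C)(C(C)C)C(C)C>>[PdH:6]<-1(<-[CH:3](=[CH:5]1c1cccc2[nH]cc([C@H](CC(OCC)=O)c3nnn[nH]3)c21)C(OC)=O)(<-[P:4](C(C)C)(C(C)C)C(C)C)[Cl:1]`

The step is the loss of a beta hydrogen from a palladium alkyl to the metal. Arrows in the drawing mark ligand atoms that lend electrons to the metal, and arrows from neighbouring carbons stand for one side-on hold. OrbMol v2 (a neural network potential) provided both energies and geometries. Now read the metal and its neighbours. At the start Pd6 bears triisopropylphosphine and chloride. C3 carries the methyl ester, and C5 carries the indole through its benzene ring. As drawn, Pd6-H5 forms, and C5-H5 breaks; C5 joins Pd6 as part of the bound alkene. At the start H5 and C5 are held by Pd6 in an agostic contact, which the drawing leaves out. At the start C3 stands across Pd6 from P4, at the end the former H5 from Cl1, and no rearranged form was computed. At the end the two groups on the bound alkene stand on opposite sides of the double bond.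

Given the drawing, the kind of step and a note on the starting form, and no number, the forecaster reasoned that much of the work was already done, with C5-H5 leaning on Pd6 opposite the weak chloride and the ring of Pd6, C3, C5 and H5 already formed, and it called for a small barrier. It took the triisopropylphosphine as keeping the metal's ligand count steady without getting in the way of the moving hydrogen. It judged that the aryl group on C5 helped a little by stabilising the developing alkene, while the ester on C3 strengthened the Pd6-C3 bond and offset this. It liked the end form, with hydride facing chloride and an electron-poor alkene accepting back-donation, yet it reckoned that losing the metal-alkyl bond still cost enough to leave the step mildly uphill. It pictured a late saddle point, with the hydride bond almost finished and the carbon-hydrogen bond well stretched.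

Now turn to the calculation, and follow the hydrogen first. C5-H5 is 1.24 Å at the start and 1.65 Å at the saddle. The guess of 1.47 Å for C5-H5 at the transition state turned out 0.18 Å too short. Then look at where that hydrogen lands. At the saddle point Pd6-H5 is 1.56 Å, at the end 1.53 Å. On Pd6-H5 in the transition state the forecaster said 1.62 Å, which is 0.06 Å too long. The ring atoms come next. Pd6-C5 is 2.27 Å at the start and 2.25 Å at the saddle. Pd6-C3 runs from 2.05 Å at the start to 2.15 Å in the transition state and to 2.28 Å at the end. C3-C5 moves from 1.48 Å through 1.41 Å at the transition state to 1.36 Å. The two ligands complete the picture. Pd6-P4 moves from 2.36 Å through 2.31 Å in the transition state to 2.26 Å. Pd6-Cl1 measures 2.36 Å at the saddle, against 2.32 Å at the start and 2.42 Å at the end.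

OrbMol v2 was fitted to ωB97M-V/def2-TZVPD, and a small network taught at this level on similar steps corrected its electronic energies. With the distances in hand, we can answer your question. Gas-phase electronic energy is meant, counted from the first minimum. Going from the start to the saddle point takes a barrier that comes to 1.6 kcal/mol. One initial conformer underlies the barrier. The forecast of 5.0 kcal/mol for the barrier came out 3.4 kcal/mol too high. The second minimum sits 5.8 kcal/mol below the first. The guess for end minus start, 3.0 kcal/mol, lay 8.8 kcal/mol too high. One barrier of the step, forward or back, is near the error of the method. Zero-point energy is missing from the electronic energies, while a hydrogen moves in this step.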